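Frontier levels first, for the two molecules of `CCC(=O)[C:9]#[N+:7][S-:4].C1C[C:1](=[O:2])CCO1>>CCC(=O)[C:9]1=[N:7][S:4][C:1]2(CCOCC2)[O:2]1`. Partner A is `CCC(=O)[C:9]#[N+:7][S-:4]`, which bears S4, N7 and C9, and partner B is `[O:2]=[C:1]1CCOCC1`, which bears C1 and O2. Start with the HOMO of partner A at -6.5 eV at B3LYP-D3(BJ)/def2-SVP and the LUMO of partner A at -2.7 eV at B3LYP-D3(BJ)/def2-SVP. Next to them stand the HOMO of partner B at -6.8 eV at B3LYP-D3(BJ)/def2-SVP and the LUMO of partner B at -0.7 eV at B3LYP-D3(BJ)/def2-SVP. Which pairing of a filled level with an empty one is the closer? The gap from the HOMO of partner A to the LUMO of partner B at B3LYP-D3(BJ)/def2-SVP, 5.8 eV, is larger than the gap from the HOMO of partner B to the LUMO of partner A at B3LYP-D3(BJ)/def2-SVP, 4.1 eV.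

The step drawn here, read from left to right, is a 1,3-dipolar cycloaddition of a nitrile sulfide to a carbonyl group.

Now the drawing. In partner A, C9 carries the propanoyl group and is triple-bonded to N7, which is bonded to S4; N7 has the formal positive charge and S4 the formal negative one. Partner B has a ring of six atoms, with a ring oxygen in addition to the carbonyl group. Two bonds form, C9-O2 and S4-C1. O2-C1 drops to a single bond, and C9-N7 goes from triple to double as drawn. The new ring holds C9, N7, S4, C1 and O2.

How long are the new bonds at the saddle point? The optimised structure has a single imaginary frequency of 323i cm-1 and 1.95 Å for C9-O2 and 2.57 Å for S4-C1 at the transition state. For scale, the finished ring has C9-O2 measuring 1.37 Å at the product end of the path and S4-C1 measuring 1.88 Å.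

Next, bond orders. The bond orders are of Wiberg's kind, in the IAO basis and the charges are IAO charges, at B3LYP-D3(BJ)/def2-SVP. The forming bonds carry a C9-O2 bond order of 0.31 at the transition state and an S4-C1 bond order of 0.34. The old multiple bonds carry a C9-N7 bond order of 2.17 and an O2-C1 bond order of 1.49. Where does that place the saddle point between the two ends? On average the two forming bonds stand at 34% of their change in bond order, and this is an early transition state. Is anything hiding along the way, such as a second stage? The path has a single stage.

Which way does charge move on the way up? Partner A has given up 0.10 e of charge at the transition state, and partner B has taken up 0.10 e of charge at the transition state.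

On to energies. Energies are given in free energy (harmonic, 1 M) at ωB97M-V/def2-TZVP//B3LYP-D3(BJ)/def2-SVP in the gas phase and a barrier is counted from the complex of the two partners, unless something else is named. What does it take to bend each partner into shape? The electronic distortion energy of partner A at B3LYP-D3(BJ)/def2-SVP in the gas phase, 19.5 kcal/mol, is larger than that of partner B, 9.2 kcal/mol. Set against that, the calculation has an electronic interaction energy of -24.4 kcal/mol between the two distorted partners at the transition state at B3LYP-D3(BJ)/def2-SVP in the gas phase.

How high is the barrier? The computed climb comes out as a barrier of 18.2 kcal/mol in free energy (harmonic, 1 M) above the complex of the two partners at ωB97M-V/def2-TZVP//B3LYP-D3(BJ)/def2-SVP in the gas phase. And where does the step end? It ends with a -24.7 kcal/mol reaction energy in free energy (harmonic, 1 M) between the minima at the two ends of the path at ωB97M-V/def2-TZVP//B3LYP-D3(BJ)/def2-SVP in the gas phase.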